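`c1ccc([CH:8]=[N+:3]=[N-:6])cc1.C[C:7]#[CH:9]`

What does exchanging the phenyl group on C8 of a diazo compound for an ethyl group do to its cycloaddition with propyne, both to the barrier and to the transition state?

C8, the carbon end of the diazo unit, carries a phenyl group in one member and an ethyl group in the other. In propyne, C7 carries the methyl group and C9 carries a hydrogen. The phenyl member is drawn as `c1ccc([CH:8]=[N+:3]=[N-:6])cc1.C[C:7]#[CH:9]>>C[C:7]1=[CH:9][N:6]=[N:3][C@@H:8]1c1ccccc1`, and the ethyl member as `CC[CH:8]=[N+:3]=[N-:6].C[C:7]#[CH:9]>>CC[C@@H:8]1[N:3]=[N:6][CH:9]=[C:7]1C`. Two bonds form in each, C8-C7 and N6-C9, and a ring of five atoms closes through C8, N3, N6, C9 and C7. C8-N3 drops to a single bond, and C7-C9 drops from a triple to a double bond. The group that varies sits directly on C8, an atom that gains a bond.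

From these structures the forecaster expected the ethyl group to act as a simple donor. It reasoned that C8 would become more nucleophilic toward C7. The forecaster argued that the ethyl group would cost nothing in conjugation when C8 rehybridizes. It pictured the ethyl diazo compound as an unstabilized starting point with a short climb to the transition state. The forecaster thought that the phenyl ring would stabilize the starting dipole by delocalizing the negative character at C8. It reasoned that C8 would have to pyramidalize and twist the ring out of conjugation, giving up part of that stabilization on the way to the transition state. The phenyl group was thought to do less for the nucleophilicity of C8 than an alkyl group would. The forecaster concluded that the ethyl member would have the lower barrier, and it guessed a size for the gap.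

Here the level is ωB97M-V/def2-TZVP//B3LYP-D3(BJ)/def2-SVP in the gas phase, energies are told in electronic energy and a barrier is measured from the separated molecules, save where something else is named. On the direction of the effect, the blind forecast that the ethyl member would have the lower barrier holds: the barrier in electronic energy above the separated molecules at ωB97M-V/def2-TZVP//B3LYP-D3(BJ)/def2-SVP in the gas phase for the phenyl member, 18.0 kcal/mol, is higher than that for the ethyl member, 16.6 kcal/mol. The blind forecast of 2.0 kcal/mol for the gap by which the ethyl member would lie below the other, both barriers taken in electronic energy above the separated molecules at ωB97M-V/def2-TZVP//B3LYP-D3(BJ)/def2-SVP in the gas phase, came out 0.6 kcal/mol too large, which counts as a hit. Member against member, the barrier in electronic energy above the separated molecules at ωB97M-V/def2-TZVP//B3LYP-D3(BJ)/def2-SVP in the gas phase of the ethyl member lies 1.4 kcal/mol below that of the phenyl member.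

Now the two transition states. The group stands on C8. The bond to ask about next is C8-C7, and then N6-C9. How far has each of them come? By bond order is meant the Wiberg bond order in the IAO basis, at B3LYP-D3(BJ)/def2-SVP. In the calculation, the two members are about the same in the mean share of their change in bond order that the two forming bonds have made, the share of its change in bond order that C8-C7 has made and the share of its change in bond order that N6-C9 has made, all at the transition state. The transition state is early in both members. At the transition state of the phenyl member, C8-C7 and N6-C9 are about equally far along.

How evenly do the two forming bonds change? The synchronicity at the transition state of the phenyl member, 0.96, is larger than that at the transition state of the ethyl member, 0.89.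

Where does the step end? The reaction energy in electronic energy between the separate, relaxed molecules of the two sides at ωB97M-V/def2-TZVP//B3LYP-D3(BJ)/def2-SVP in the gas phase for the ethyl member, -58.1 kcal/mol, is lower than that for the phenyl member, -52.3 kcal/mol.

A second pair of barriers completes the answer. The barrier in electronic energy above the separated molecules at B3LYP-D3(BJ)/def2-SVP in the gas phase for the phenyl member, 14.5 kcal/mol, is higher than that for the ethyl member, 13.4 kcal/mol.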